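Take the step as drawn, `C[C@@:3]1([CH:8]=O)[CH:6]=[CH:9][CH:2]=[C:7]1c1ccco1>>C[C:3]1=[C:7](c2ccco2)[CH:2]=[CH:9][C@H:6]1[CH:8]=O`: C8-C6 forms and C8-C3 breaks. The step drawn here, read from left to right, is a [1,5]-sigmatropic shift of an acyl group around a cyclopentadiene ring. What can be read off before any energy enters? The ring has five carbons: C3, C6, C9, C2 and C7. C8 is the formyl carbon; it stands on C3 on the left and on C6 on the right. C3 and C6 are direct neighbours in that ring, so the formyl group travels across one ring bond. The methyl group stays on C3, the furyl group stays on C7, and C6 keeps its hydrogen. The double bonds of the ring have to shift as well: C3-C7 rises to a double bond, C9-C2 rises to a double bond, C6-C9 drops to a single bond and C2-C7 drops to a single bond. Both sides of the arrow hold the same atoms, so reactant and product are isomers.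

A careful reader asks next what any barrier for this step rests on. The saddle point and the minima on both sides were optimised at B3LYP-D3(BJ)/def2-SVP, and each other level named below is a single point on those geometries. Here the level is B3LYP-D3(BJ)/def2-SVP in the gas phase, energies are told in electronic energy and a barrier is measured from the reactant at its lowest located minimum, save where something else is named.

Three things stay open. What does a change of level do to the barrier on unchanged structures? How high is the barrier at each level? And what separates reactant from product in energy?

How far does the barrier move at M06-2X/6-31G(d)? In electronic energy in the gas phase, the change from B3LYP-D3(BJ)/def2-SVP to M06-2X/6-31G(d)//B3LYP-D3(BJ)/def2-SVP moves the barrier, counted from the reactant at its lowest located minimum, by 0.5 kcal/mol: the two values count as about the same. The same question goes to ωB97X-D/def2-TZVP. In electronic energy in the gas phase, the change from B3LYP-D3(BJ)/def2-SVP to ωB97X-D/def2-TZVP//B3LYP-D3(BJ)/def2-SVP moves the barrier, counted from the reactant at its lowest located minimum, by 0.7 kcal/mol: the two values count as about the same.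

A shift is only a difference, and the height itself still has to be known. For the heights, level after level on the same structures (the saddle point and the minima on both sides, from B3LYP-D3(BJ)/def2-SVP), the barrier in electronic energy above the reactant at its lowest located minimum in the gas phase reads 15.9 kcal/mol at B3LYP-D3(BJ)/def2-SVP, 15.4 kcal/mol at M06-2X/6-31G(d) and 16.6 kcal/mol at ωB97X-D/def2-TZVP.

That leaves the two isomers. How far apart do they lie in energy? The calculation arrives at a 1.1 kcal/mol reaction energy at B3LYP-D3(BJ)/def2-SVP in the gas phase, in electronic energy, between the reactant and the product, each at its lowest located minimum. Beside it stands a 1.2 kcal/mol reaction energy at M06-2X/6-31G(d)//B3LYP-D3(BJ)/def2-SVP in the gas phase, in electronic energy, between the reactant and the product, each at its lowest located minimum. The third value is a 0.1 kcal/mol reaction energy at ωB97X-D/def2-TZVP//B3LYP-D3(BJ)/def2-SVP in the gas phase, in electronic energy, between the reactant and the product, each at its lowest located minimum.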